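Bonds to be made and broken here, labels on the reacting atoms: `ON[NH:2][CH2:1][O:4][CH3:9]>>[O:4]=[CH2:1].ON[NH:2][CH3:9]`. The bonds that change in this step: a carbon-nitrogen bond forms, a carbon-nitrogen bond breaks, a carbon-oxygen bond breaks and a carbon-oxygen single bond becomes a double bond; the members of its class, steps that start from one molecule, drawn from two public data sets and recomputed here, share this pattern. The class takes in which changing bonds share an atom and leaves out all else in a structure; in size the members go up to 10 non-hydrogen atoms.

Note to self: read the reactant along its chain. It runs from a hydroxyl group on a nitrogen to that nitrogen's neighbour N2, then to the methylene carbon C1, the oxygen O4 and the methyl carbon C9. N2 bears one hydrogen, and its neighbours are C1 and the nitrogen with the hydroxyl group. C1 bears two hydrogens and stands between N2 and O4. O4 bears no hydrogen, only C1 and C9. C9 bears three hydrogens.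

C9 is the atom that changes partners: C9-O4 breaks and C9-N2 forms. C1-N2 breaks as well, and C1-O4 rises to a double bond. At the saddle point the reacting atoms C1, N2, C9 and O4 form a ring of four atoms. One molecule gives two. One is formaldehyde, where C1 has its two hydrogens and the new double bond to O4. The other has the new C9-N2 bond: N2 now bears the methyl group, its hydrogen and the nitrogen with the hydroxyl group.

Geometries from B3LYP-D3(BJ)/def2-SVP; on them electronic energies in the gas phase, barriers from the minimum at the reactant end of the path. This step's barrier is 76.3 kcal/mol at B3LYP/def2-SVP and 75.2 kcal/mol at B3LYP-D3(BJ)/def2-SVP: it moves by -1.1 kcal/mol. For that change the class's median is -0.9 kcal/mol over 128 steps computed alike; eight of ten lie between -2.0 kcal/mol and -0.4 kcal/mol; this step lies inside that span. The class moves by -0.9 kcal/mol in the median, by less than its allowance; on a single step the median may help or not; for a next step computed alike expect the barrier at B3LYP-D3(BJ)/def2-SVP within 1.1 kcal/mol of its barrier at B3LYP/def2-SVP plus the class's median: of the steps counted, eight of ten or more bear that out. Taken as it is, this step's barrier at B3LYP/def2-SVP misses the one at B3LYP-D3(BJ)/def2-SVP by 1.1 kcal/mol; the sum with the median, 75.4 kcal/mol, is 0.2 kcal/mol off, within the allowance. This step belongs to the 128 steps counted.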